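What can be read off the drawings before any number is brought in? One reaction is `Cl[C:6]([CH:2]=[CH2:3])=[CH2:4].CN(C)C(=O)C[CH:9]=[O:7]>>CN(C)C(=O)C[C@@H:9]1[CH2:4][C:6](Cl)=[CH:2][CH2:3][O:7]1`, the other `Cl[C:6]([CH:2]=[CH2:3])=[CH2:4].Fc1ccc(C[CH:9]=[O:7])cc1>>Fc1ccc(C[C@@H:9]2[CH2:4][C:6](Cl)=[CH:2][CH2:3][O:7]2)cc1`. The diene is the same in both, with chlorine on C6, and C6 gains no new bond. On the aldehyde side, C9 carries the oxygen O7 and a methylene group, and the changed group hangs on that methylene: dimethylcarbamoyl in one reaction, 4-fluorophenyl in the other. The group stands on the atom next to C9, and neither C9 nor O7 carries it directly. Two bonds form, C4-C9 and C3-O7, and a ring of six atoms closes: O7, C9, C4, C6, C2 and C3. C6-C2 rises to a double bond, and C9-O7, C4-C6 and C2-C3 each drop to a single bond.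

What has to be known? Does a group on that methylene touch the barrier at all, and in which direction? Does it touch the making of the bonds?

Energies come next: the level is ωB97M-V/def2-TZVP//B3LYP-D3(BJ)/def2-SVP in the gas phase, the energies are given in electronic energy and a barrier is counted from the separated molecules, unless something else is named. For the barrier itself, from the dimethylcarbamoyl member to the 4-fluorophenyl member the barrier in electronic energy above the separated molecules at ωB97M-V/def2-TZVP//B3LYP-D3(BJ)/def2-SVP in the gas phase goes up by 1.9 kcal/mol, from 21.4 kcal/mol to 23.3 kcal/mol.

A barrier is one number, so what do the structures at the top look like? The dimethylcarbamoyl member has an endo transition state, with its reacting atoms in a ring of six atoms. The 4-fluorophenyl member has an endo transition state, with its reacting atoms in a ring of six atoms. Any talk of progress needs its measure named: the bond orders are of Wiberg's kind, in the IAO basis, at B3LYP-D3(BJ)/def2-SVP. Where on the path does the saddle point stand? The transition state is central in both members.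

C9 is the reacting atom beside the methylene that bears the group. The bond to ask about is therefore C4-C9: how far has it come in each member? Then C3-O7, at the oxygen of that same carbonyl: how far has this bond come? And how evenly do the two change? On these counts, the two members are about the same in the mean share of their change in bond order that the two forming bonds have made, the share of its change in bond order that C4-C9 has made, the share of its change in bond order that C3-O7 has made and the synchronicity, all at the transition state.

Where does the step end? The reaction energy in electronic energy between the separate, relaxed molecules of the two sides at ωB97M-V/def2-TZVP//B3LYP-D3(BJ)/def2-SVP in the gas phase for the dimethylcarbamoyl member, -30.0 kcal/mol, and that for the 4-fluorophenyl member, -29.8 kcal/mol, are about the same.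

One check remains: what does the method used for the geometries give for the two barriers? The barrier in electronic energy above the separated molecules at B3LYP-D3(BJ)/def2-SVP in the gas phase for the dimethylcarbamoyl member, 15.6 kcal/mol, is lower than that for the 4-fluorophenyl member, 16.8 kcal/mol.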